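In `Fc1c(F)c(F)c(C[C:4]#[CH:2])c(F)c1F.Cl[B:5](Cl)[Cl:8]>>Fc1c(F)c(F)c(C/[C:4](=[CH:2]/[B:5](Cl)Cl)[Cl:8])c(F)c1F`, you have to make C2-B5 and C4-Cl8, and you have to break B5-Cl8. As drawn, from left to right, this step is a haloboration of an alkyne, boron and the halogen adding to one side over four centres. So what are you looking at on the left of the arrow? The alkyne `Fc1c(F)c(F)c(C[C:4]#[CH:2])c(F)c1F` carries its triple bond between C2 and C4. What sits on those two carbons? C2 is the end of the chain and bears one hydrogen, while C4 bears a methylene group, and that methylene links it to a pentafluorophenyl ring. Count the atoms of that ring for yourself: you find six carbons, five of them bearing fluorine and the sixth bearing the methylene. The other molecule is boron trichloride, `Cl[B:5](Cl)[Cl:8]`. Its boron, B5, holds three chlorine atoms and nothing else, and Cl8 is the one of the three that changes partner. Now, which end of the alkyne takes which atom? In the product `Fc1c(F)c(F)c(C/[C:4](=[CH:2]/[B:5](Cl)Cl)[Cl:8])c(F)c1F`, C2 bears the hydrogen and a dichloroboryl group, C4 bears Cl8 and the methylene, and C2-C4 is drawn as a double bond with B5 and Cl8 cis across it. Geometries from B3LYP-D3(BJ)/def2-SVP; on them electronic energies in the gas phase, barriers from the separated molecules. 9.1 kcal/mol at B3LYP-D3(BJ)/def2-SVP, 13.5 kcal/mol at ωB97M-V/def2-TZVP: this step's barrier moves by +4.4 kcal/mol between the two. In its class, 87 steps computed alike, the same change comes to +4.5 kcal/mol in the median and to between +3.1 kcal/mol and +5.2 kcal/mol in eight of ten: this step lies inside that span. Add the class's median to a barrier at B3LYP-D3(BJ)/def2-SVP: in eight of ten or more of these steps the sum lay within 1.4 kcal/mol of the barrier at ωB97M-V/def2-TZVP; on a next step of the class allow for as much. Left as it stands, this step's 9.1 kcal/mol at B3LYP-D3(BJ)/def2-SVP lies 4.4 kcal/mol from its barrier at ωB97M-V/def2-TZVP; the sum with the median, 13.6 kcal/mol, is 0.1 kcal/mol off, within the allowance. This step is one of the 87 steps counted.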